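Shown the two structures, the forecaster thought of one concerted group transfer through a six-membered cyclic arrangement. Partner A is `N[CH:5]([NH2:8])[OH:2]`, which bears H8, O2, C5 and N8, and partner B is `[CH2:6]=[NH:4]`, which bears N4 and C6. In partner A, C5 carries O2, N8 and a second amino group, and N8 bears H8; in partner B, N4 is doubled to C6. Two bonds form, C6-H8 and N4-O2, and two break, H8-N8 and O2-C5, while C5-N8 rises to a double bond and C6-N4 drops to a single bond. The products are `CNO` and `[H]/N=C\N`.

The forecaster reasoned that an attack of nitrogen on oxygen would be intrinsically costly because a weak nitrogen-oxygen bond would replace a strong carbon-oxygen bond. It expected the two amino groups on C5 to help as the oxygen departed. It reasoned that the new carbon-hydrogen bond and the new double bond at C5 would repay the lost double bond of partner B and the weak new bond only in part. The forecaster concluded that these costs would set the height of the barrier. At the transition state it expected H8-N8 to be stretched beyond its equilibrium length and N4-O2 to be still long and only partly formed. Bond breaking and forming should be comparably advanced, and the forecaster concluded that the transition state would be central.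

Turning to the calculation, barriers are counted from the complex of the two partners; unless something else is named they are given in electronic energy, in the gas phase, at ωB97M-V/def2-TZVP//B3LYP-D3(BJ)/def2-SVP. On distortion, the electronic distortion energy of partner A at B3LYP-D3(BJ)/def2-SVP in the gas phase, 74.2 kcal/mol, is larger than that of partner B, 16.0 kcal/mol. The 74.2 kcal/mol of electronic energy to distort partner A, the 16.0 kcal/mol of electronic energy to distort partner B and the electronic interaction energy of -21.4 kcal/mol between them add up to the barrier of 68.8 kcal/mol in electronic energy above the separated molecules at B3LYP-D3(BJ)/def2-SVP in the gas phase. From the complex of the two partners, the calculation has a barrier in electronic energy above the complex of the two partners at ωB97M-V/def2-TZVP//B3LYP-D3(BJ)/def2-SVP in the gas phase that comes to 83.5 kcal/mol. The blind forecast of 38.0 kcal/mol for the barrier in electronic energy above the complex of the two partners at ωB97M-V/def2-TZVP//B3LYP-D3(BJ)/def2-SVP in the gas phase lies 45.5 kcal/mol under the calculated value. The step closes with a reaction energy in electronic energy between the minima at the two ends of the path at ωB97M-V/def2-TZVP//B3LYP-D3(BJ)/def2-SVP in the gas phase that comes to 24.5 kcal/mol.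

The geometry of the saddle point comes next. The N-H bond starts from an H8-N8 distance of 1.02 Å at the reactant end of the path and stands at an H8-N8 distance of 1.25 Å at the transition state. The forecast of 1.35 Å for H8-N8 is 0.10 Å longer than the calculated value and counts as a hit. For the new bond to oxygen, the path ends with an N4-O2 distance of 1.42 Å at the product end of the path. The optimised saddle point has an N4-O2 distance of 1.90 Å at the transition state. The forecast of 1.90 Å for N4-O2 is exactly the calculated value and counts as a hit. The bond to C5 starts from an O2-C5 distance of 1.46 Å at the reactant end of the path and stands at an O2-C5 distance of 2.34 Å at the transition state. The new bond to hydrogen appears with a C6-H8 distance of 1.44 Å and ends with a C6-H8 distance of 1.10 Å at the product end of the path.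

For the electronic side, bond orders are Wiberg bond orders in the IAO basis and charges are IAO charges, at B3LYP-D3(BJ)/def2-SVP. Between the molecules, partner A has given up 0.16 e of charge at the transition state and partner B has taken up 0.16 e of charge at the transition state. Atom O2 carries O2 with a charge of -0.58 e at the reactant end of the path and O2 with a charge of -0.70 e at the transition state. Atom C6 carries C6 with a charge of -0.08 e at the reactant end of the path and C6 with a charge of -0.36 e at the transition state. Among the bonds, the bond order of C6-H8 at the transition state, 0.38, is smaller than that of N4-O2, 0.55, and the bond order of H8-N8 at the transition state, 0.49, is larger than that of O2-C5, 0.12. For the forming bonds, C6-H8 stands at 40% of its change in bond order at the transition state and N4-O2 stands at 54% of its change in bond order. For the breaking bonds, H8-N8 stands at 44% of its change in bond order and O2-C5 stands at 86% of its change in bond order. At the transition state, H8-N8 and C6-H8 are about equally far along. O2-C5 is further along than H8-N8 at the transition state, and along the path H8-N8 lags behind O2-C5. On average the four forming and breaking bonds stand at 56% of their change in bond order at the transition state, with a synchronicity of 0.82 at the transition state. Along the path the bonds change in one stage. On where the saddle point lies, the blind forecast that the transition state would be central holds: the saddle point is central.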